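In the step `O=[C:1]1[CH:5]=[C:7](c2ccccc2)[C@H:6]1C1CC1>>O=[C:1]=[CH:5]/[C:7](c1ccccc1)=[CH:6]/C1CC1`, which bonds change, how high is the barrier, and where along the path does the transition state lie?

The reactant `O=[C:1]1[CH:5]=[C:7](c2ccccc2)[C@H:6]1C1CC1` holds a four-membered ring. C1 is the carbonyl carbon of that ring and carries the oxygen. Its neighbour C5 bears one hydrogen and is joined by a double bond to C7, which bears the phenyl group. C6 is the saturated ring carbon: it bears one hydrogen and the cyclopropyl group, and it is bonded to both C7 and C1. The drawn product `O=[C:1]=[CH:5]/[C:7](=[CH:6]/C1CC1)c1ccccc1` holds the same atoms in an open chain, with the oxygen, C1 and C5 in a cumulated run of double bonds. Comparing the two drawings, C1-C6 breaks, C1-C5 rises to a double bond, C7-C6 rises to a double bond, and C5-C7 drops to a single bond.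

The step drawn here, read from left to right, is an electrocyclic ring opening of a cyclobutenone to a vinylketene.

The forecaster expected the phenyl group on C7 to conjugate with the emerging chain. It reasoned that the cyclopropyl group on C6 would donate toward a developing electron deficiency. The forecaster concluded that the barrier should sit somewhat below that of the bare ring. It argued that bond breaking and pi-bond formation would happen together. It inferred a single concerted event with no intermediate. The forecaster judged that a step near thermoneutral should pass through a central transition state.

Turning to the calculation: unless something else is named, an energy here is an electronic energy at B3LYP-D3(BJ)/def2-SVP in the gas phase, and a barrier is counted from the minimum at the reactant end of the path. Throughout, the charges are IAO charges and the bond orders are of Wiberg's kind, in the IAO basis.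

The bond to look at here is C1-C6. At 50% of the stretch of the path in which the bonds change the electronic energy at B3LYP-D3(BJ)/def2-SVP in the gas phase is 23.3 kcal/mol above the minimum at the reactant end of the path, with C1-C6 at 2.05 Å (bond order 0.49).

Where does the transition state lie? The transition state comes at 55% of the stretch of the path in which the bonds change.

The climb to it comes out as a 23.7 kcal/mol barrier in electronic energy above the minimum at the reactant end of the path at B3LYP-D3(BJ)/def2-SVP in the gas phase. Beside this figure stands a 26.8 kcal/mol barrier in electronic energy above the minimum at the reactant end of the path at ωB97M-V/def2-TZVP//B3LYP-D3(BJ)/def2-SVP in the gas phase. The blind forecast of 27.0 kcal/mol for the barrier in electronic energy above the minimum at the reactant end of the path at B3LYP-D3(BJ)/def2-SVP in the gas phase came out 3.3 kcal/mol too high. For the position of the saddle point, the blind forecast that the transition state would be central holds: judged by how far the bond changes have come, the transition state is central. As for the course of the bonds, the forecast that the path would run in one stage holds: along the path the bonds change in one stage.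

What is left of C1-C6 beyond the barrier? At 76% of the stretch of the path in which the bonds change the electronic energy at B3LYP-D3(BJ)/def2-SVP in the gas phase is 19.1 kcal/mol above the minimum at the reactant end of the path, with C1-C6 at 2.30 Å (bond order 0.19).

The point at 76% of that stretch is not the path's end: its energy stands 17.8 kcal/mol above the minimum at the product end of the path. Overall, the calculation gives a reaction energy of 1.3 kcal/mol in electronic energy between the minima at the two ends of the path at B3LYP-D3(BJ)/def2-SVP in the gas phase.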